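`CCOC(=O)/[CH:5]=[S+:6]/[O-:9].FC(F)(F)[C:2]#[CH:3]`

How high is the barrier of the step below, and how far does that number differ from level to level?

Two bonds have to be made, C5-C2 and O9-C3, in `CCOC(=O)/[CH:5]=[S+:6]/[O-:9].FC(F)(F)[C:2]#[CH:3]>>CCOC(=O)[C@H:5]1[S:6][O:9][CH:3]=[C:2]1C(F)(F)F`. Nothing is drawn as breaking: C5-S6 drops to a single bond, and the triple bond C2-C3 is drawn as a double bond in the product. C5 carries the ester group and C2 the trifluoromethyl group, while C3 keeps its hydrogen. The atoms C5, S6, O9, C3 and C2 make up a ring of five atoms in the product, and the formal charges on S6 and O9 are gone. As drawn, from left to right, this step is a 1,3-dipolar cycloaddition of a sulfine (a thiocarbonyl oxide) to an alkyne. This sulfine has two forms, and this step starts from the one with the larger group on carbon across from the oxygen; its barrier and reaction energy count from that form alone.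

The saddle point and the minima on both sides were optimised at B3LYP-D3(BJ)/def2-SVP in the gas phase. At that saddle point the reacting atoms form a ring of five atoms, with the ester carbonyl group s-trans to the C5-S6 bond. M06-2X/def2-TZVP and PBE0-D3(BJ)/def2-SVP are single points on those same structures. What does each of these two single points do to the barrier, and in which direction? What height does each level then give, and what reaction energy?

The setting, unless another is named: electronic energy, B3LYP-D3(BJ)/def2-SVP, the gas phase, with a barrier measured from the separated molecules.

Take the shifts ahead of the heights. For the first single point named, from B3LYP-D3(BJ)/def2-SVP to M06-2X/def2-TZVP//B3LYP-D3(BJ)/def2-SVP the barrier, counted from the separated molecules, rises by 11.5 kcal/mol; both barriers are in electronic energy in the gas phase. For the second, from B3LYP-D3(BJ)/def2-SVP to PBE0-D3(BJ)/def2-SVP//B3LYP-D3(BJ)/def2-SVP the barrier, counted from the separated molecules, moves by 0.3 kcal/mol: the two values count as about the same; both barriers are in electronic energy in the gas phase.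

Now the heights themselves: keeping the structures of the saddle point and of the minima on both sides as B3LYP-D3(BJ)/def2-SVP gave them, the barrier in electronic energy above the separated molecules in the gas phase is 7.4 kcal/mol at B3LYP-D3(BJ)/def2-SVP, 18.9 kcal/mol at M06-2X/def2-TZVP and 7.1 kcal/mol at PBE0-D3(BJ)/def2-SVP.

The whole step, from the two reactants to the ring product, remains. The geometry's own level assigns it a -72.1 kcal/mol reaction energy between the separate, relaxed molecules of the two sides, in electronic energy at B3LYP-D3(BJ)/def2-SVP in the gas phase. The first single point assigns it a -59.5 kcal/mol reaction energy between the separate, relaxed molecules of the two sides, in electronic energy at M06-2X/def2-TZVP//B3LYP-D3(BJ)/def2-SVP in the gas phase. The second assigns it a -79.5 kcal/mol reaction energy between the separate, relaxed molecules of the two sides, in electronic energy at PBE0-D3(BJ)/def2-SVP//B3LYP-D3(BJ)/def2-SVP in the gas phase.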